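The reactant `CC(C)[S@:6](=O)[O:5][CH2:8][CH:1]=[CH2:9]` carries three groups on its sulfur S6: an isopropyl group, a doubly bonded oxygen, and O5, a singly bonded oxygen that links S6 to the methylene carbon C8 of the allyl chain. Next to C8 stands the methine carbon C1, joined by a double bond to the terminal methylene carbon C9. The step as drawn is `CC(C)[S@:6](=O)[O:5][CH2:8][CH:1]=[CH2:9]>>CC(C)[S:6](=O)([CH2:9][CH:1]=[CH2:8])=[O:5]`. As drawn, from left to right, this step is a [2,3] rearrangement of an allyl sulfinate to an allyl sulfone. The new bond C9-S6 forms at the terminal methylene carbon, and C8-O5 breaks at the other end of the chain. C9-C1 drops to a single bond, C1-C8 rises to a double bond, and O5-S6 rises to a double bond. At the saddle point the reacting atoms form a ring of five atoms. In the product, S6 bears two doubly bonded oxygens and the allyl chain through C9, and C8 is the terminal methylene carbon. Both barriers count from the reactant at its lowest located minimum, at B3LYP-D3(BJ)/def2-SVP in the gas phase, with geometries and harmonic frequencies of that level; in this class one molecule passes through the saddle point. The zero-point energy is the vibrational energy left at absolute zero; the saddle point's share less the starting point's is added to the electronic barrier. This step's barrier goes from 34.9 kcal/mol in electronic energy to 33.9 kcal/mol with zero-point energy: by -1.0 kcal/mol. The median of the corrections over 98 counted steps of this class is -1.2 kcal/mol; between -1.5 kcal/mol and -0.9 kcal/mol lie four of five; the step told here lies inside that range. To estimate a further step of this class, take 1.2 kcal/mol off its electronic barrier and expect to be within 0.3 kcal/mol, as for at least four in five counted steps. Applied here the rule yields 33.7 kcal/mol, the calculation 33.9 kcal/mol; that leaves 0.2 kcal/mol, which is inside the margin.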